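In `C([CH:9]=[CH2:4])N(C(c1ncccc1)=O)c1[c:6]n(S(=O)(c2ccc(C)c(C)c2)=O)nc1>>C(=O)(N1c2[c:6]([C@H:9](C1)[CH2:4])n(nc2)S(c1cc(c(C)cc1)C)(=O)=O)c1ccccn1`, C6 is the pyrazole ring carbon that carries the unpaired electron as drawn. One neighbour of C6 is the ring nitrogen bearing the arylsulfonyl group; the other is the ring carbon bearing the amide nitrogen. That amide nitrogen carries the allyl group, whose inner carbon is C9 and whose terminal methylene is C4, and its carbonyl carbon bears a pyridine ring. The bond C9-C6 forms, C4-C9 becomes a single bond, and the unpaired electron is drawn on C4 in the product.

In kind, the step is an attack of an aryl radical on an allyl group that closes a five-membered ring.

The forecaster reasoned that a sigma radical at C6 would be very reactive and that the transition state should be early, with a long forming bond. It expected the exchange of an alkene pi bond for a new carbon-carbon sigma bond to release much energy. It thought that a ring fused to a pyrazole would cost more than one fused to benzene, because the tether should have to reach further for C6 to meet C9. It also expected a penalty in free energy for freezing the allyl rotors. The forecaster concluded that these two costs would raise the barrier. It reasoned that the tether would compress the approach and shorten the forming bond slightly.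

The optimised reactant has C4-C9 of length 1.32 Å at the path's reactant end. The transition state shows C9-C6 measuring 2.30 Å in the transition state and C4-C9 at 1.35 Å in the transition structure. The product has C9-C6 of length 1.51 Å at the product end of the path and C4-C9 at 1.49 Å at the end of the path. As to the forming bond, the blind guess of 2.30 Å for C9-C6 at the saddle point turned out right to the printed digit.

How large is the barrier? Behind both geometries and energies stands OrbMol v2 (a neural network potential). Values are gas-phase free energy (298 K and 1 atm, Grimme's treatment of low modes), measured from the reactant-side minimum. The computation shows a 3.5 kcal/mol barrier. The blind guess of 8.0 kcal/mol for the barrier ended up 4.5 kcal/mol too high. For the step as a whole, the computed balance is a reaction energy of -32.1 kcal/mol between the minima at either end. The path was followed from a single initial conformer. The potential was trained to match ωB97M-V in def2-TZVPD.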